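`COC(=O)O[C:5]1=[CH:3][CH:1]=[C:6](C)[CH2:2][S:9](=O)(=O)[CH2:10]1`

Groups at the reacting atoms first. S9 is a sulfone sulfur with two oxygens on it, and its two ring neighbours are the methylene carbons C2 and C10. C6 stands next to C2 and bears a methyl group. C5 stands next to C10 and bears the single-bonded oxygen of a methyl carbonate group. Written out with labels: `COC(=O)O[C:5]1=[CH:3][CH:1]=[C:6](C)[CH2:2][S:9](=O)(=O)[CH2:10]1>>COC(=O)O[C:5](/[CH:3]=[CH:1]\[C:6](C)=[CH2:2])=[CH2:10].O=[S:9]=O`. As drawn, from left to right, this step is a cheletropic loss of sulfur dioxide from a 2,7-dihydrothiepine 1,1-dioxide to a hexa-1,3,5-triene whose middle double bond is cis along the chain. The drawn ring has seven members, and going round it from the sulfur gives S9, C2, C6, C1, C3, C5, C10. C1 and C3 carry one hydrogen each; C2 and C10 carry two each. The ring's double bonds are C6-C1 and C3-C5, joined by the single bond C1-C3. Two bonds break, C2-S9 and C10-S9, and both belong to the same sulfur. S9 leaves with its two oxygens as `O=S=O`, and the ring opens to the chain `[CH2:2]=[C:6](C)/[CH:1]=[CH:3]\[C:5](=[CH2:10])OC(=O)OC`. C2-C6 rises to a double bond, C1-C3 rises to a double bond, and C5-C10 rises to a double bond. C6-C1 drops to a single bond, and C3-C5 drops to a single bond. C2 and C10 are now terminal methylene carbons, with sulfur gone from both. Geometries from B3LYP-D3(BJ)/def2-SVP; on them electronic energies in the gas phase, barriers from the reactant at its lowest located minimum. Between B3LYP/def2-SVP and B3LYP-D3(BJ)/def2-SVP this step's barrier moves by +1.8 kcal/mol: from 20.7 kcal/mol to 22.5 kcal/mol. Among the 109 steps of its class computed alike the median move is +1.6 kcal/mol; between +0.8 kcal/mol and +1.8 kcal/mol lie eight of ten: this step lies at the upper edge of that span. For a next step computed alike expect the barrier at B3LYP-D3(BJ)/def2-SVP within 0.8 kcal/mol of its barrier at B3LYP/def2-SVP plus the class's median: of the steps counted, eight of ten or more bear that out. If nothing is added, this step's barrier at B3LYP/def2-SVP is 1.8 kcal/mol off the one at B3LYP-D3(BJ)/def2-SVP; the class's median added gives a sum of 22.3 kcal/mol, 0.2 kcal/mol away: within the allowance. This step is itself among the 109 steps counted. This step's barrier is better taken from ωB97M-V/def2-TZVP, which on the same geometries gives 39.0 kcal/mol.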